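`Nc1nc2c([c:1]([O-:7])n1)[S@@+]([O-])CCN2.c1c(ccc(c1)F)[CH2:3][Br:8]`

O7-C3 has to be made and C3-Br8 has to be broken: those are the two bonds we write beside `Nc1nc2c([c:1]([O-:7])n1)[S@@+]([O-])CCN2.c1c(ccc(c1)F)[CH2:3][Br:8]>>Nc1nc2c([c:1]([O:7][CH2:3]c3ccc(F)cc3)n1)[S@@+]([O-])CCN2.[Br-:8]`. In kind, the step is a halide displacement at carbon by an aryloxide. Let us read the partners on the board. In the substrate, O7 carries a formal negative charge and is bonded to C1, a carbon of the ring with two nitrogens. That ring also bears an amino group between its two nitrogens. The ring carbon next to C1 holds a sulfur with its own oxygen, and two methylene carbons tie this sulfur to a nitrogen on the neighbouring ring carbon, closing a second ring. In the fluorobenzyl bromide, C3 is a methylene carbon holding Br8 and the fluorinated benzene ring. In the product, O7 is bonded to both C1 and C3, and Br8 is bromide.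

For the bonds as drawn, we have C3-Br8 at 1.98 Å at the reactant end and O7-C3 measuring 1.45 Å in the path's last minimum. How long are these two bonds at the transition state? The optimised structure has lengths of 2.02 Å for O7-C3 and 2.53 Å for C3-Br8 at the saddle point. For what comes next, Wiberg bond orders and charges stem from GFN2-xTB. How far has each bond changed there? We read a bond order of 0.32 for O7-C3 at the saddle point and a bond order of 0.45 for C3-Br8. And what of C1-O7, the link between the ring and the oxygen? That picture shows a bond order of 1.37 for C1-O7. Which partner gives electrons? The substrate has given up charge at the transition state, and the fluorobenzyl bromide has taken up charge at the saddle point.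

Now we turn to energy. Energies are gas-phase free energy (low modes after Grimme, 1 atm and 298 K), counted from the partners' complex, save where noted. Both geometries and energies were produced by a neural network potential named OrbMol v2. What is the barrier? The calculation yields a 17.7 kcal/mol barrier. One initial conformer underlies the barrier. The potential imitates ωB97M-V in def2-TZVPD.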